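How far along its path does the saddle point of this step lie, and how does that stand among the steps of its class?

The path begins at the reactant end, before any bond has started to change, with two molecules and no bond between them. One is the ketene `O=[C:7]=[CH:8]Br`, the other the aldehyde `FC(F)C[CH:4]=[O:3]`. Drawn whole, the step is `O=[C:7]=[CH:8]Br.FC(F)C[CH:4]=[O:3]>>O=[C:7]1[C@@H:8](Br)[C@H:4](CC(F)F)[O:3]1`. As drawn, from left to right, this step is a [2+2] cycloaddition of a ketene with a carbonyl compound to a beta-lactone.

Take the ketene. C7 is its central carbon, with one double bond to the unlabelled oxygen and another to C8. C8 bears a bromine atom and one hydrogen, so a halogen stands directly on a reacting atom. Now take the aldehyde. C4 is its carbonyl carbon, with a double bond to O3. C4 also bears one hydrogen and a methylene group. That methylene group leads on to a carbon with two fluorine atoms and one hydrogen, so the fluorine atoms stand on the second carbon out from C4 and on no reacting atom. O3 bears nothing beyond its bond to C4.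

Two bonds form in this step. C8-C4 forms between the bromine-bearing ketene carbon and the aldehyde carbon. C7-O3 forms between the central ketene carbon and the aldehyde oxygen. C8-C7 drops to a single bond, and C4-O3 drops to a single bond. As drawn, no bond breaks.

The product is a lactone with a four-membered ring. In it, C7 is bound to C8, C8 to C4, C4 to O3, and O3 back to C7. C7 keeps its double bond to the unlabelled oxygen and is now the carbonyl carbon of the lactone. O3 is the oxygen within the ring. C8 still bears its bromine atom and its hydrogen, and C4 still bears its hydrogen and the chain with the two fluorine atoms. C8 and C4 each carry four different groups in the product, and both are drawn with a defined configuration.

Counted from the complex of the two partners, the energies are electronic, at B3LYP-D3(BJ)/def2-SVP in the gas phase; how far a bond has come is measured by the share made of its change in Wiberg bond order from end to end of the path. The barrier comes to 19.0 kcal/mol, the reaction energy to -32.7 kcal/mol. The saddle point in numbers: C8-C4 2.38 Å (bond order 0.28) and C7-O3 1.72 Å (bond order 0.48). 37%: so far, on the mean, the two forming bonds have come at the saddle point; over 342 steps of the class, computed alike, the median is 34%, and the middle eight tenths run from 29% to 41%: this step lies inside that span. These steps split at their median reaction energy, -30.7 kcal/mol: the more downhill half has its saddle points at a median of 32%, the other half at 36%: 4 points apart, the more downhill half the less far along, but step by step the tie is weak (a correlation of +0.33 between reaction energy and progress; under +0.50): in this class the two halves do not part clearly; this step is of the more downhill half. The 87 classes computed alike, cut in three by their median reaction energies: in the most downhill third (-107.9 kcal/mol to -31.5 kcal/mol) the classes' saddle points lie at a median of 27%, in the middle third at 39%, in the third at the uphill end (-9.5 kcal/mol to +39.7 kcal/mol) at 51%; this step's class, at -30.7 kcal/mol, is of the middle third; for related steps textbooks know this direction, the more downhill the earlier the saddle point, as the Hammond postulate. Eight of ten or more of the steps of this step's class keep within 7 points of its median; allow for as much on a next step of the class.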